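Let us walk through this case together. Start with what the forecaster could see: the structures, the bonds that change, the level, the medium and the question asked. What could it not see? Any computed number, so you should hold back from numbers for a while too.

Here is the step as drawn: `COC(=O)C[N+:4](=[CH2:3])[O-:5].C[C:1](CO)=[CH2:6]>>COC(=O)C[N:4]1[CH2:3][C@@:1](C)(CO)[CH2:6][O:5]1`. As drawn, from left to right, this step is a 1,3-dipolar cycloaddition of a nitrone to an alkene. Partner A is `[CH2:3]=[N+:4]([O-:5])CC(=O)OC`, which bears C3, N4 and O5, and partner B is `[CH2:6]=[C:1](C)CO`, which bears C1 and C6.

Read the drawing with me. In partner A the chain runs C3, N4, O5, with a double bond between C3 and N4, a positive charge on N4 and a negative charge on O5. N4 also carries a methylene group joined to the ester group. In partner B, C1 bears a methyl group and a hydroxymethyl group, and C6 is a bare methylene end. Which bonds must form? C3 joins C1 and O5 joins C6, so a ring of five atoms closes: N4, C3, C1, C6 and O5. C3-N4 drops to a single bond, and C1-C6 drops to a single bond.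

What did the forecaster make of this? It reasoned that the two groups on C1 would keep C3-C1 the longer forming bond, and that O5-C6 would be the shorter one. And the height of the barrier? The forecaster assumed an electronic barrier for a moderately activated nitrone and an unactivated alkene. It reasoned that joining two molecules in the gas phase would add an entropy penalty on top. From these two parts it inferred a single figure for the free-energy barrier. What about the look of the transition state? The forecaster judged it early because the ring bonds would still be long and the alkene would not yet be fully pyramidalised.

Now open the calculation. Along the path the bonds change in one stage, and the saddle point on this path has a single imaginary frequency of 409i cm-1. The transition state in question is the endo one.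

Which length comes out for C3-C1? The optimised structure has a C3-C1 distance of 2.13 Å at the transition state. The forecast of 2.35 Å for C3-C1 is 0.22 Å longer than the calculated value. And O5-C6? The same structure has an O5-C6 distance of 2.14 Å. The forecast of 2.15 Å for O5-C6 is 0.01 Å longer than the calculated value and counts as a hit. For scale, the calculation also has a C3-C1 distance of 1.55 Å at the product end of the path and an O5-C6 distance of 1.42 Å.

Lengths are one measure, and you need a second. By bond order is meant the Wiberg bond order in the IAO basis, by charge the IAO charge, at B3LYP-D3(BJ)/def2-SVP. The two forming bonds show a C3-C1 bond order of 0.40 at the transition state and an O5-C6 bond order of 0.36. Beside them stand a C3-N4 bond order of 1.35, a C1-C6 bond order of 1.49 and an N4-O5 bond order of 1.21. The calculation also gives a synchronicity of 0.94 at the transition state. How far has each forming bond come? C3-C1 has covered 42% of the way to its product bond order at the transition state, and O5-C6 has covered 37% of the way to its product bond order. The two forming bonds have made 40% of their change in bond order on average. The blind forecast that the transition state would be early holds: this is an early transition state.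

Next, the frontier orbitals of the two partners. The gap from the HOMO of partner B to the LUMO of partner A at B3LYP-D3(BJ)/def2-SVP, 6.0 eV, is smaller than the gap from the HOMO of partner A to the LUMO of partner B at B3LYP-D3(BJ)/def2-SVP, 6.6 eV.

Now we come to energies, and you need the convention for them. Energies are given in free energy (low modes after Grimme, 1 M) at ωB97M-V/def2-TZVP//B3LYP-D3(BJ)/def2-SVP in the gas phase and a barrier is counted from the separated molecules, unless something else is named. What does reaching this geometry cost, and what comes back from the contact between the partners? The 15.6 kcal/mol of electronic energy to distort partner A, the 13.0 kcal/mol of electronic energy to distort partner B and the electronic interaction energy of -19.7 kcal/mol between them add up to the barrier of 8.9 kcal/mol in electronic energy above the separated molecules at B3LYP-D3(BJ)/def2-SVP in the gas phase. What of the medium? At B3LYP-D3(BJ)/def2-SVP, in electronic energy, the SMD (solvation model based on density) continuum model of acetonitrile in place of the gas phase raises the barrier, counted from the separated molecules, by 4.2 kcal/mol. The less polar continuum comes next. At B3LYP-D3(BJ)/def2-SVP, in electronic energy, the SMD (solvation model based on density) continuum model of toluene in place of the gas phase raises the barrier, counted from the separated molecules, by 2.6 kcal/mol. And the step as a whole? The calculation gives a reaction energy of -21.4 kcal/mol at ωB97M-V/def2-TZVP//B3LYP-D3(BJ)/def2-SVP in the gas phase, in free energy (low modes after Grimme, 1 M), between the separate, relaxed molecules of the two sides.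

Last comes the free-energy barrier, and you can watch it across the functionals and basis sets. Keeping the structures of the saddle point and of the minima on both sides as B3LYP-D3(BJ)/def2-SVP gave them, the barrier in free energy (low modes after Grimme, 1 M) above the separated molecules in the gas phase is 22.1 kcal/mol at B3LYP-D3(BJ)/def2-SVP, 20.8 kcal/mol at PBE0-D3(BJ)/def2-SVP, 26.0 kcal/mol at PBE0-D3(BJ)/def2-TZVP, 24.7 kcal/mol at ωB97X-D/def2-SVP and 28.5 kcal/mol at ωB97M-V/def2-TZVP. The blind forecast of 25.0 kcal/mol for the barrier in free energy (low modes after Grimme, 1 M) above the separated molecules at ωB97M-V/def2-TZVP//B3LYP-D3(BJ)/def2-SVP in the gas phase lies 3.5 kcal/mol under the calculated value.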